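Student: When this four-membered lactam splits into two cumulenes, what happens to the two ring bonds along the way?

Tutor: Start with the drawing, `C=[C:3]1[C:2](=O)[NH:8][C:1]1=C`. The ring has four atoms: C1, C3, C2 and N8. C2 carries the carbonyl oxygen and sits between C3 and N8. C3 carries a methylene group outside the ring, and so does C1. N8 carries one hydrogen and links C1 to C2. Every ring carbon therefore already holds a double bond that leads out of the ring.

Now look at the products, `C=[C:3]=[C:2]=O` and `C=[C:1]=[NH:8]`. C3 and C2 stay joined and leave in one fragment, which takes the carbonyl oxygen and one methylene group along. C1 and N8 stay joined and leave in the other, which keeps the second methylene group and the hydrogen on nitrogen. So the ring is cut across. C1-C3 breaks, and N8-C2 breaks. In the drawn products C2-C3 rises to a double bond, and N8-C1 rises to a double bond. The reacting atoms are just the four atoms of the ring.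

That leaves three questions which the drawing alone cannot settle. Do the two ring bonds give way side by side or one by one? Where on the path does the top of the climb lie? How high is it?

Two conventions come ahead of any number. For the bonds, bond orders are Wiberg bond orders in the IAO basis. For the energies, energies are given in electronic energy at B3LYP-D3(BJ)/def2-SVP in the gas phase, unless something else is named, and a barrier is counted from the minimum at the reactant end of the path.

Take the sequence as the opening question. The calculation finds that along the path C1-C3 changes before N8-C2.

Where does the transition state lie? The calculation finds that the transition state comes at 55% of the stretch of the path in which the bonds change. Look at both ring bonds there, the carbon-carbon one and the amide one, each with its length and its bond order. The calculation finds that at 55% of the stretch of the path in which the bonds change the electronic energy at B3LYP-D3(BJ)/def2-SVP in the gas phase is 77.9 kcal/mol above the minimum at the reactant end of the path, with C1-C3 at 2.55 Å (bond order 0.20), N8-C2 at 1.59 Å (0.71).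

How high is the climb, then? The calculation gives a barrier of 77.9 kcal/mol in electronic energy above the minimum at the reactant end of the path at B3LYP-D3(BJ)/def2-SVP in the gas phase. On the same geometries, the second method gives a barrier of 80.5 kcal/mol in electronic energy above the minimum at the reactant end of the path at ωB97M-V/def2-TZVP//B3LYP-D3(BJ)/def2-SVP in the gas phase.

Beyond the summit, keep your eye on the amide bond and on the energy. What is left of the ring where the bond changes come to their end? There the calculation finds that at 100% of the stretch of the path in which the bonds change the electronic energy at B3LYP-D3(BJ)/def2-SVP in the gas phase is 63.2 kcal/mol above the minimum at the reactant end of the path, with C1-C3 at 3.02 Å (bond order 0.00), N8-C2 at 2.24 Å (0.12).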